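`[H]/N=[C:8](\[CH:5]=[CH:7]/C)[NH:2]C`

The bonds at stake among N2, C5, C7 and C8 are read off the reaction `[H]/N=[C:8](\[CH:5]=[CH:7]/C)[NH:2]C>>[H]/N=[C:8]1\[CH-:5][C@H:7](C)[N@@H+:2]1C`. A carbon-nitrogen bond forms and a carbon-carbon double bond becomes a single bond: this step and the other members of its class, steps that start from one molecule, taken from a public data set and computed anew, share this pattern of bonds. The sorting looks at the changing bonds and at which of them share an atom, at nothing beyond in the molecule; the members hold up to 10 non-hydrogen atoms. The reactant is an open-chain molecule built around C8. This carbon has three neighbours: an imino nitrogen, joined to it by a double bond and bearing one hydrogen; the nitrogen N2; and the carbon C5, where a short chain starts. N2 bears one hydrogen and one methyl group. C5 bears one hydrogen and is double-bonded to C7, and C7 bears one hydrogen and a methyl group. In the drawing N2 and C7 have no bond between them: they are linked through C8 and C5. One bond forms, N2-C7, and in the same step the C5-C7 double bond drops to a single bond. The product holds a four-membered ring of N2, C7, C5 and C8. N2 now has four bonds, to C7, C8, its methyl group and its hydrogen, and carries a formal positive charge. C5, bonded to C7, C8 and one hydrogen, carries a formal negative charge. C7 is a new stereocentre, with bonds to N2, C5, its hydrogen and its methyl group. In this class one molecule passes through the saddle point; its barriers here are measured from the minimum at the reactant end of the path, at B3LYP-D3(BJ)/def2-SVP, gas phase, on that level's own geometries and harmonic frequencies. Vibrations keep half a quantum each even at absolute zero: the zero-point energy; its change on the way to the saddle point goes into the barrier. The electronic barrier of this step, 61.7 kcal/mol, becomes 60.3 kcal/mol with zero-point energy: the correction amounts to -1.4 kcal/mol. In the 77 steps counted for this class the median correction is -2.0 kcal/mol, four in five from -2.7 kcal/mol to -1.3 kcal/mol; this step's correction lies inside that range. An estimate for a further step of the class: its electronic barrier with 2.0 kcal/mol taken off, give or take 0.7 kcal/mol; at least four counted steps in five bear that out. Here: 59.7 kcal/mol with the median correction, 60.3 kcal/mol by the calculation: 0.6 kcal/mol apart, inside the margin.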